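What does "the barrier" of this step mean, when one saddle point can be quoted as several different numbers?

Start with the drawing: `Clc1ccccc1/[CH:9]=[CH:8]/[CH2:2][O:4][C:3](C(Cl)(Cl)Cl)=[NH:5]>>Clc1ccccc1[C@H:9]([NH:5][C:3](C(Cl)(Cl)Cl)=[O:4])[CH:8]=[CH2:2]`. On the left, C9 carries the chlorophenyl ring, with the chlorine on the ring carbon next to the point of attachment, and C9 is double-bonded to C8. C8 joins the methylene carbon C2, and C2 is bonded to O4. O4 sits on C3, which bears the trichloromethyl group and is double-bonded to N5, a nitrogen with one hydrogen. Reading across to the right, N5-C9 forms and O4-C2 breaks. C3-O4 rises to a double bond and C2-C8 rises to a double bond. N5-C3 drops to a single bond and C8-C9 drops to a single bond. At the transition state the reacting atoms form a ring of six atoms, a chair.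

The step drawn here, read from left to right, is a [3,3]-sigmatropic rearrangement of an allylic imidate to an amide (the Overman type).

The forecaster assumed a generic barrier for a thermal pericyclic step. It reasoned that the trichloromethyl group would make N5 less basic but would also weaken the carbon-oxygen bond being broken, for a roughly neutral effect. The forecaster expected the lost conjugation between the alkene and the ring to push the barrier slightly upward. The forecaster expected the chlorine near C9 to push the same way. For the energy of the whole step, the forecaster reasoned that exchanging the imidate for the amide should pay strongly. It thought the lost conjugation would cost something back, and it concluded that the step should run clearly downhill.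

Before any energy, note that the level is ωB97M-V/def2-TZVP//B3LYP-D3(BJ)/def2-SVP in the gas phase and the energies are given in electronic energy, unless something else is named; a barrier is counted from the reactant at its lowest located minimum.

This step faces a barrier in electronic energy above the reactant at its lowest located minimum at ωB97M-V/def2-TZVP//B3LYP-D3(BJ)/def2-SVP in the gas phase that comes to 34.4 kcal/mol. The blind forecast of 31.0 kcal/mol for the barrier in electronic energy above the reactant at its lowest located minimum at ωB97M-V/def2-TZVP//B3LYP-D3(BJ)/def2-SVP in the gas phase lies 3.4 kcal/mol under the calculated value.

The same structures can be read at other levels too, and on the geometries optimised at B3LYP-D3(BJ)/def2-SVP, the saddle point's and those of the minima on both sides, the barrier in electronic energy above the reactant at its lowest located minimum in the gas phase comes to 28.5 kcal/mol at B3LYP-D3(BJ)/def2-SVP, 31.9 kcal/mol at B3LYP/6-31G(d), 27.2 kcal/mol at B3LYP-D3(BJ)/6-31G(d), 35.6 kcal/mol at M06-2X/6-311+G(d,p) and 34.4 kcal/mol at ωB97M-V/def2-TZVP. Each of these has its own shift. In one case, set against B3LYP-D3(BJ)/def2-SVP, B3LYP/6-31G(d)//B3LYP-D3(BJ)/def2-SVP raises the barrier, counted from the reactant at its lowest located minimum, by 3.4 kcal/mol, both in electronic energy in the gas phase. In a second, set against B3LYP-D3(BJ)/def2-SVP, B3LYP-D3(BJ)/6-31G(d)//B3LYP-D3(BJ)/def2-SVP lowers the barrier, counted from the reactant at its lowest located minimum, by 1.3 kcal/mol, both in electronic energy in the gas phase. Finally, set against B3LYP-D3(BJ)/def2-SVP, M06-2X/6-311+G(d,p)//B3LYP-D3(BJ)/def2-SVP raises the barrier, counted from the reactant at its lowest located minimum, by 7.1 kcal/mol, both in electronic energy in the gas phase.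

Now to where the step leads. The path ends at a -14.0 kcal/mol reaction energy in electronic energy between the minima at the two ends of the path at ωB97M-V/def2-TZVP//B3LYP-D3(BJ)/def2-SVP in the gas phase. The same ends also show a -14.2 kcal/mol reaction energy in electronic energy between the minima at the two ends of the path at B3LYP-D3(BJ)/def2-SVP in the gas phase. The step also has a -15.4 kcal/mol reaction energy in electronic energy between the separate, relaxed molecules of the two sides at ωB97M-V/def2-TZVP//B3LYP-D3(BJ)/def2-SVP in the gas phase. On that figure, the blind forecast of -14.0 kcal/mol for the reaction energy in electronic energy between the separate, relaxed molecules of the two sides at ωB97M-V/def2-TZVP//B3LYP-D3(BJ)/def2-SVP in the gas phase lies 1.4 kcal/mol over the calculated value and counts as a hit.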